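What do the structures in `C/[N:6]=[CH:2]/C.N/[CH:5]=[N:8]\O>>C[N:6]1[C@H:5](N)[N:8](O)[C@H:2]1C` actually show? In the molecule on the left, C2 carries a methyl group and a hydrogen, and N6, at the other end of the double bond, carries a methyl group. In the molecule on the right, C5 carries an amino group and a hydrogen, and N8, at the other end of its double bond, carries a hydroxyl group. What has to change? C2-N8 forms, N6-C5 forms, and C2-N6 and C5-N8 each drop to a single bond. The product as drawn holds a ring of four atoms: N6, C5, N8 and C2.

On which structures will any number stand? The saddle point, where the reacting atoms form a ring of four atoms, and the minima on both sides were optimised at B3LYP-D3(BJ)/def2-SVP; every other level here is a single point on those geometries. Two questions are open. How high is the barrier, and how far does its value depend on the level?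

A convention comes in here: barriers are counted from the separated molecules; unless something else is named they are given in electronic energy, in the gas phase, at B3LYP-D3(BJ)/def2-SVP. For the step above, the calculation gives a barrier in electronic energy above the separated molecules at B3LYP-D3(BJ)/def2-SVP in the gas phase that comes to 46.3 kcal/mol.

What does a second level give on the same structures? A single point returns a barrier in electronic energy above the separated molecules at M06-2X/def2-TZVP//B3LYP-D3(BJ)/def2-SVP in the gas phase that comes to 50.0 kcal/mol. What is the size and direction of that shift? Set against B3LYP-D3(BJ)/def2-SVP, M06-2X/def2-TZVP//B3LYP-D3(BJ)/def2-SVP raises the barrier, counted from the separated molecules, by 3.7 kcal/mol, both in electronic energy in the gas phase.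

A sceptic asks for a third level too. The next single point yields a barrier in electronic energy above the separated molecules at ωB97M-V/def2-TZVP//B3LYP-D3(BJ)/def2-SVP in the gas phase that comes to 48.9 kcal/mol. And its shift? Set against B3LYP-D3(BJ)/def2-SVP, ωB97M-V/def2-TZVP//B3LYP-D3(BJ)/def2-SVP raises the barrier, counted from the separated molecules, by 2.6 kcal/mol, both in electronic energy in the gas phase.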